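`CC[C:9]#[N+:1][CH2-:2].FC(F)[C:5](C1CC1)=[O:4]`

An ethyl group sits on C9 of the nitrile ylide `CC[C:9]#[N+:1][CH2-:2]`. C9 is triply bonded to N1, which carries the positive charge, and C2, next to N1, is a methylene end with the negative charge. The ketone `FC(F)[C:5](C1CC1)=[O:4]` carries a difluoromethyl group and a cyclopropyl group on its carbonyl carbon C5, and O4 is doubly bonded to C5.

What stands on the product side? A single molecule, `CC[C:9]1=[N:1][CH2:2][O:4][C@@:5]1(C(F)F)C1CC1`.

The step drawn here, read from left to right, is a 1,3-dipolar cycloaddition of a nitrile ylide to a carbonyl group.

Which bonds are new? Two bonds form: C9-C5 and C2-O4. The product holds a five-membered ring. Its atoms, in ring order, are C9, N1, C2, O4 and C5.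

Which bonds are gone? No connection between two atoms is lost. The C5-O4 bond drops to a single bond, and the carbon-nitrogen triple bond of the ylide stands as a double bond in the product.

What sits at the reacting atoms on the product side? C5 carries four different groups: O4, C9, the difluoromethyl group and the cyclopropyl group. The product is drawn with one configuration at this stereocentre. The product is drawn with no formal charges.

Each reaction energy is taken between the separate, relaxed molecules of the two sides; the energies are electronic, in the gas phase; the geometries come from B3LYP-D3(BJ)/def2-SVP and stay the same at both levels. This step's reaction energy is -60.8 kcal/mol at M06-2X/def2-TZVP and -62.9 kcal/mol at ωB97M-V/def2-TZVP; that is a shift of -2.1 kcal/mol. Within the class, over 51 counted steps, the median shift is -1.4 kcal/mol, with eight of ten between -1.8 kcal/mol and -1.0 kcal/mol; this step is among those counted and lies under that span. Given a further step of the class, its reaction energy at M06-2X/def2-TZVP less 1.4 kcal/mol stands for the one at ωB97M-V/def2-TZVP, allowing 0.4 kcal/mol (how far the span above reaches from its median); that margin is on the change of level alone. For this step the rule yields -60.8 kcal/mol less 1.4 kcal/mol, that is -62.2 kcal/mol; at ωB97M-V/def2-TZVP the calculation gives -62.9 kcal/mol; the difference, 0.7 kcal/mol, is outside the margin.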